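`C/[N:8]=[C:5](\c1ccc(-c2ccncc2)cc1)[N:1]=[N+:3]=[N-:2]`

Note to self, straight off the drawing, the groups at the reacting atoms: a methyl group on the imine nitrogen N8, and an azide chain on the neighbouring carbon C5, in `C/[N:8]=[C:5](\c1ccc(-c2ccncc2)cc1)[N:1]=[N+:3]=[N-:2]>>C[n:8]1[c:5](-c2ccc(-c3ccncc3)cc2)[n:1][n:3][n:2]1`. The step drawn here, read from left to right, is an azide-tetrazole ring closure.

Left side, atom by atom. N8 has a double bond to C5. Besides N8, C5 has two partners: the azide chain, attached through N1, and a benzene ring. That benzene ring carries a pyridine ring para to C5, joined through the pyridine carbon opposite the ring nitrogen. The chain runs N1, N3, N2, with a formal plus charge on the central N3 and a formal minus charge on the terminal N2. The two ends that meet are N8 and N2, and the path between them on the left runs through C5, N1 and N3.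

Right side. The product is an isomer of the reactant: no atom comes in and none leaves. It holds a five-membered ring of four nitrogens and one carbon, and its drawing has no formal charges. The one new bond is N8-N2, joining the imine nitrogen to the end of the chain. No bond is gone outright. Writing the ring with alternating single and double bonds, C5-N1 rises to a double bond, and N8-C5 and N1-N3 each drop to a single bond. The methyl-bearing N8 is now a ring atom bonded to both C5 and N2, and the ring carbon C5 bears the benzene ring.

Electronic energies in the gas phase are used throughout; both levels are run on one set of geometries, from B3LYP-D3(BJ)/def2-SVP; each reaction energy is taken between the reactant and the product, each at its lowest located minimum. This step's reaction energy reads -18.0 kcal/mol at B3LYP-D3(BJ)/def2-SVP and -23.2 kcal/mol at ωB97M-V/def2-TZVP, a shift of -5.2 kcal/mol. In this class, with 401 steps counted, the median shift is -5.7 kcal/mol and eight of ten fall between -6.2 kcal/mol and -5.1 kcal/mol; this step is among those counted and lies inside that span. For a further step in this class, take 5.7 kcal/mol off its reaction energy at B3LYP-D3(BJ)/def2-SVP to estimate the one at ωB97M-V/def2-TZVP, allowing 0.6 kcal/mol (how far that span reaches from its median); that margin is on the change of level alone. Applied to this step, the rule turns -18.0 kcal/mol into -23.7 kcal/mol (less 5.7 kcal/mol), against -23.2 kcal/mol at ωB97M-V/def2-TZVP; the two values lie 0.5 kcal/mol apart, inside the margin.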